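`COC(=O)Oc1ccc[c:8]([O:6][C:1](SC)=[S:2])c1`

Start with what sits on the reacting atoms. C8 is a carbon of a benzene ring, and a methyl carbonate group stands on that ring one carbon removed from C8, in the meta position. C8 carries O6, and O6 is joined to C1. C1 bears a methylthio group and is doubly bonded to S2. The reaction as drawn is `COC(=O)Oc1ccc[c:8]([O:6][C:1](SC)=[S:2])c1>>COC(=O)Oc1ccc[c:8]([S:2][C:1](SC)=[O:6])c1`. The step drawn here, read from left to right, is a 1,3 shift of an aryl group from oxygen to sulfur in O-aryl thiono compounds.

Reading the two sides against each other, C8-S2 forms and C8-O6 breaks. O6-C1 rises to a double bond, and C1-S2 drops to a single bond. The methyl carbonate and methylthio groups are drawn alike on both sides.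

For a chemist planning around this step, the plain question is how high the pass is. But what does "the barrier" mean here? What happens to the number when one kind of energy replaces another? What happens when the same structures are priced at other levels of theory? And where does the step end, measured from where it began?

To answer the first of these, a convention is needed: what follows is electronic energy at ωB97M-V/def2-TZVP on geometries from B3LYP-D3(BJ)/def2-SVP in the gas phase, with each barrier counted from the reactant at its lowest located minimum, wherever nothing else is named. The step has to clear a 42.0 kcal/mol barrier at ωB97M-V/def2-TZVP//B3LYP-D3(BJ)/def2-SVP in the gas phase, in electronic energy, above the reactant at its lowest located minimum.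

Every number from here on belongs to one and the same saddle point, so now climb the ladder of energy kinds. The first rung is a 40.3 kcal/mol barrier at ωB97M-V/def2-TZVP//B3LYP-D3(BJ)/def2-SVP in the gas phase, in electronic energy with zero-point energy, above the reactant at its lowest located minimum. The second rung is a 40.3 kcal/mol barrier at ωB97M-V/def2-TZVP//B3LYP-D3(BJ)/def2-SVP in the gas phase, in enthalpy, above the reactant at its lowest located minimum.

Next comes the quantity a rate equation takes, the work of bringing molecules up to the saddle point at fixed temperature and pressure.

The third rung is a 41.4 kcal/mol barrier at ωB97M-V/def2-TZVP//B3LYP-D3(BJ)/def2-SVP in the gas phase, in free energy (harmonic, 1 atm), above the reactant at its lowest located minimum. The fourth rung is a 40.7 kcal/mol barrier at ωB97M-V/def2-TZVP//B3LYP-D3(BJ)/def2-SVP in the gas phase, in free energy (low modes after Grimme, 1 atm), above the reactant at its lowest located minimum. The ladder ends with the standard state, at a 41.4 kcal/mol barrier at ωB97M-V/def2-TZVP//B3LYP-D3(BJ)/def2-SVP in the gas phase, in free energy (harmonic, 1 M), above the reactant at its lowest located minimum and a 40.7 kcal/mol barrier at ωB97M-V/def2-TZVP//B3LYP-D3(BJ)/def2-SVP in the gas phase, in free energy (low modes after Grimme, 1 M), above the reactant at its lowest located minimum.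

Now keep the structures as they are and change only the method used to price them. With the saddle point and the minima on both sides kept as optimised at B3LYP-D3(BJ)/def2-SVP, the barrier in electronic energy above the reactant at its lowest located minimum in the gas phase comes to 40.3 kcal/mol at B3LYP-D3(BJ)/def2-SVP, 45.7 kcal/mol at M06-2X/6-31G(d), 42.2 kcal/mol at ωB97X-D/6-311+G(d,p), 42.5 kcal/mol at ωB97X-D/def2-TZVP and 42.0 kcal/mol at ωB97M-V/def2-TZVP. Each of these can also be set against the method that produced the geometries. With B3LYP-D3(BJ)/def2-SVP as the reference, M06-2X/6-31G(d)//B3LYP-D3(BJ)/def2-SVP gives a barrier, counted from the reactant at its lowest located minimum, that is 5.4 kcal/mol higher, in electronic energy in the gas phase. Next, with B3LYP-D3(BJ)/def2-SVP as the reference, ωB97X-D/6-311+G(d,p)//B3LYP-D3(BJ)/def2-SVP gives a barrier, counted from the reactant at its lowest located minimum, that is 1.9 kcal/mol higher, in electronic energy in the gas phase. Then, with B3LYP-D3(BJ)/def2-SVP as the reference, ωB97X-D/def2-TZVP//B3LYP-D3(BJ)/def2-SVP gives a barrier, counted from the reactant at its lowest located minimum, that is 2.2 kcal/mol higher, in electronic energy in the gas phase.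

That leaves the end of the path, with the sulfur on the ring and the new carbonyl on C1. The step delivers a reaction energy of -14.5 kcal/mol at ωB97M-V/def2-TZVP//B3LYP-D3(BJ)/def2-SVP in the gas phase, in electronic energy, between the minima at the two ends of the path. The calculation also returns a reaction energy of -13.0 kcal/mol at B3LYP-D3(BJ)/def2-SVP in the gas phase, in electronic energy, between the minima at the two ends of the path.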